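A: In `CCOC(=O)[C:4]1=[CH:8][CH2:7][N:5]=[N:2][C@H:6]1C`, C6 carries a methyl group and is bonded to C4, which carries the ester group. C7 is a methylene carbon between C8 and N5, and N5 is double-bonded to N2, the nitrogen on C6.

B: And the step as drawn?

A: It is `CCOC(=O)[C:4]1=[CH:8][CH2:7][N:5]=[N:2][C@H:6]1C>>CCOC(=O)/[C:4]([CH:8]=[CH2:7])=[CH:6]\C.[N:5]#[N:2]`. As drawn, from left to right, this step is a retro-Diels-Alder loss of dinitrogen from a 3,6-dihydropyridazine to a diene.

B: Which bonds are involved?

A: C7-N5 and C6-N2 break. C8-C4 drops to a single bond, C7-C8 and C4-C6 rise to double bonds, and N2-N5 rises to a triple bond.

B: What would one expect from these structures?

A: The forecaster reasoned that forming dinitrogen would make the step strongly exothermic and that the transition state should therefore sit early. It reasoned that loosening C6-N2 would place developing radical character or electron deficiency on a substituted, allylic carbon, so C6-N2 should lengthen ahead of C7-N5.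

B: And the shape of the path?

A: The forecaster expected a single stage through one transition state with no intermediate.

B: What about the height of the barrier?

A: The forecaster thought ester conjugation would lower it by stabilizing the developing diene.

B: How are the numbers counted?

A: Unless something else is named, an energy here is an electronic energy at B3LYP-D3(BJ)/def2-SVP in the gas phase, and a barrier is counted from the minimum at the reactant end of the path. Charges are IAO charges and bond orders are Wiberg bond orders in the IAO basis.

B: How long are C7-N5 and C6-N2 near the start?

A: 2% into the stretch of the path in which the bonds change, the electronic energy at B3LYP-D3(BJ)/def2-SVP in the gas phase stands at 1.9 kcal/mol above the minimum at the reactant end of the path; C7-N5 is 1.58 Å long (bond order 0.88), C6-N2 is 1.58 Å long (0.87).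

B: Where does the transition state lie?

A: The transition state lies at 25% of the stretch of the path in which the bonds change. The blind forecast that the transition state would be early holds: judged by how far the bond changes have come at the transition state, 37% on average (under 40% early, over 60% late), the transition state is early; the per cent of the stretch says where it lies on the way, which is another measure.

B: How high is the climb to it?

A: The calculation gives a barrier in electronic energy above the minimum at the reactant end of the path at ωB97M-V/def2-TZVP//B3LYP-D3(BJ)/def2-SVP in the gas phase that comes to 10.7 kcal/mol. The path's own profile has a barrier in electronic energy above the minimum at the reactant end of the path at B3LYP-D3(BJ)/def2-SVP in the gas phase that comes to 7.6 kcal/mol. The blind forecast of 28.0 kcal/mol for the barrier in electronic energy above the minimum at the reactant end of the path at B3LYP-D3(BJ)/def2-SVP in the gas phase came out 20.4 kcal/mol too high.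

B: Where do C7-N5 and C6-N2 each reach the midpoint of their change?

A: C7-N5 reaches half of its change at 31% of the stretch of the path in which the bonds change, and C6-N2 reaches half of its change at 35% of that stretch. The blind forecast that C6-N2 would change before C7-N5 along the path stays open: the calculation does not settle it.

B: And the profile as a whole?

A: The forecast that the path would run in one stage holds: the path runs in one stage.

B: What do C7-N5 and C6-N2 look like further along?

A: 77% into the stretch of the path in which the bonds change, the electronic energy at B3LYP-D3(BJ)/def2-SVP in the gas phase stands at 15.2 kcal/mol below the minimum at the reactant end of the path; C7-N5 is 2.40 Å long (bond order 0.09), C6-N2 is 2.30 Å long (0.10). At 77% of that stretch the path is not yet at its end: the energy there lies 16.5 kcal/mol above the minimum at the product end of the path. The calculation finds a reaction energy in electronic energy between the minima at the two ends of the path at B3LYP-D3(BJ)/def2-SVP in the gas phase that comes to -31.7 kcal/mol.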